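`C=N[C:6](=[CH2:8])[CH:9](N)[NH:4]C`

Two bonds to make, one to break. C9-C8 forms. N4-C6 forms. C9-N4 breaks. That is the whole job, and I want it clear before I touch an energy.

I start from `C=N[C:6](=[CH2:8])[CH:9](N)[NH:4]C`. C9 carries an amino group and the methylamino nitrogen N4. C6 sits next to C9 and is doubly bonded to the methylene carbon C8. C6 also holds the imine nitrogen. So N4 has to leave C9 and land on the neighbouring carbon C6. Then C8 swings in on C9. C6-C8 drops to a single bond. The result is `C=N[C:6]1([NH:4]C)[CH2:8][CH:9]1N`, a ring of three carbons: C6, C8 and C9. N4 now hangs on C6, and the amino group stays on C9.

I count the reacting atoms: N4, C6, C8, C9. At the saddle point they form a ring of four atoms. I take that as settled and move on.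

Now the energies, and I need a convention. Here the level is B3LYP-D3(BJ)/def2-SVP in the gas phase and the energies are given in electronic energy, unless something else is named; a barrier is counted from the minimum at the reactant end of the path. The saddle point and the minima on both sides were optimised there. Every other level is a single point on those structures.

How high is the climb at the geometry's own level? The calculation gives a 67.5 kcal/mol barrier in electronic energy above the minimum at the reactant end of the path at B3LYP-D3(BJ)/def2-SVP in the gas phase. And where does the product end sit? I find a reaction energy in electronic energy between the minima at the two ends of the path at B3LYP-D3(BJ)/def2-SVP in the gas phase that comes to 7.7 kcal/mol.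

Next question: what does the neighbouring level say? It yields a 67.6 kcal/mol barrier in electronic energy above the minimum at the reactant end of the path at B3LYP/def2-SVP//B3LYP-D3(BJ)/def2-SVP in the gas phase. As for the shift, going from B3LYP-D3(BJ)/def2-SVP to B3LYP/def2-SVP//B3LYP-D3(BJ)/def2-SVP, in electronic energy in the gas phase, moves the barrier, counted from the minimum at the reactant end of the path, by 0.1 kcal/mol, which counts as about the same. The two ends are separated by a reaction energy in electronic energy between the minima at the two ends of the path at B3LYP/def2-SVP//B3LYP-D3(BJ)/def2-SVP in the gas phase that comes to 7.1 kcal/mol.

One level is left. What does it make of the same step? The single points return a 72.2 kcal/mol barrier in electronic energy above the minimum at the reactant end of the path at ωB97M-V/def2-TZVP//B3LYP-D3(BJ)/def2-SVP in the gas phase. For the two ends I read a reaction energy in electronic energy between the minima at the two ends of the path at ωB97M-V/def2-TZVP//B3LYP-D3(BJ)/def2-SVP in the gas phase that comes to 7.5 kcal/mol. Against the geometry's own level, going from B3LYP-D3(BJ)/def2-SVP to ωB97M-V/def2-TZVP//B3LYP-D3(BJ)/def2-SVP, in electronic energy in the gas phase, raises the barrier, counted from the minimum at the reactant end of the path, by 4.7 kcal/mol.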